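For the step `C[S@:6]([CH2:8][C:1](c1cccc([N+](=O)[O-])c1)=[CH2:7])=[O:3]>>C[S:6][O:3][CH2:7][C:1](c1cccc([N+](=O)[O-])c1)=[CH2:8]`, which bonds change, what sits at the reacting atoms, and what does the calculation give for its barrier?

The step drawn here, read from left to right, is a [2,3]-sigmatropic rearrangement of an allylic sulfoxide or selenoxide (the Mislow-Evans type).

C7-O3 has to be made and C8-S6 has to be broken. The reactant, `[CH2:7]=[C:1]([CH2:8][S@@:6](C)=[O:3])c1cccc([N+](=O)[O-])c1`, is an allylic sulfoxide: S6 carries a methyl group, a double bond to O3 and a single bond to C8, and it is a stereocentre as drawn. C8 is a methylene carbon that joins S6 to C1. C1 carries the aryl group and a double bond to C7, a methylene end with nothing on it but its two hydrogens. The aryl group is a benzene ring with a nitro group meta to C1. The product, `[CH2:8]=[C:1]([CH2:7][O:3][S:6]C)c1cccc([N+](=O)[O-])c1`, is a sulfenate ester: S6 carries the methyl group and a single bond to O3, O3 is joined to C7, and C7 is joined to C1. In the product C8 is the methylene end. C1-C8 rises to a double bond and C7-C1 drops to a single bond. S6-O3 drops to a single bond as well. S6 has three neighbours in the reactant and two in the product, where it is no stereocentre. At the saddle point the reacting atoms S6, O3, C7, C1 and C8 form a ring of five atoms.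

As its zero a barrier has the reactant at its lowest located minimum; all barriers rest on electronic energies from B3LYP-D3(BJ)/def2-SVP; nothing was optimised in a solvent model: the gas-phase geometries are kept, and the energy in such a model is computed on them as they are. From the gas phase to a conductor-like polarizable continuum model of acetonitrile this step's barrier goes from 12.7 kcal/mol to 15.8 kcal/mol; that makes a shift of +3.1 kcal/mol. With 157 steps of this class counted, the barrier shifts by a median of +2.8 kcal/mol, in eight of ten steps by +1.9 kcal/mol to +3.4 kcal/mol; this step belongs to those counted and lies within that span. With a further step of the class in view, its barrier in the gas phase plus 2.8 kcal/mol stands for the one in the conductor-like model of acetonitrile; the margin that goes with the estimate is 0.9 kcal/mol (so far does the span reach from its median); the margin takes up the spread of the shift: how near a continuum model comes to a real solvent is another matter. Carried out on this step, the rule gives 12.7 kcal/mol plus 2.8 kcal/mol, that is 15.5 kcal/mol; in the conductor-like model of acetonitrile the calculation finds 15.8 kcal/mol; the gap, 0.3 kcal/mol, lies inside the margin; without the 2.8 kcal/mol of the rule the gap is 3.1 kcal/mol. With the geometries unchanged, a better level, ωB97M-V/def2-TZVP, gives this step a gas-phase barrier of 25.2 kcal/mol.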